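We write the step on the board: `[C@]1(C)(CO)[C@@H](CC[C@]2(C)[C@@H]1CCC([C@H]2C/[CH:5]=[CH:6]/C(c1ccccc1)=O)=C)O.[cH:8]1o[cH:4][cH:1][cH:7]1>>[C@@H]1([C@@]2(C)[C@H](CCC1=C)[C@](C)(CO)[C@@H](CC2)O)C[C@H:5]1[C@@H:4]2O[C@@H:8]([CH:7]=[CH:1]2)[C@@H:6]1C(c1ccccc1)=O`. C5-C4 and C6-C8 have to form, and no bond has to break outright. C5-C6 becomes a single bond. In the furan ring, C4-C1 and C7-C8 each drop to a single bond, and C1-C7 rises to a double bond. This is a Diels-Alder reaction.

Now let us look at the neighbours of the reacting atoms. C6 carries the benzoyl group, with the carbonyl carbon bonded directly to it. C5 carries a methylene group that ties it to the ring system of the substrate. That ring system holds two hydroxyl groups and a second carbon-carbon double bond, and neither takes part in the change as drawn. On the furan side, C4 and C8 are each bonded to the ring oxygen and carry one hydrogen. In the product, that oxygen bridges C4 and C8. The neural network potential OrbMol v2 supplied both geometries and energies. The potential was trained to match ωB97M-V/def2-TZVPD. A small network trained on similar steps at the potential's target DFT level corrected both geometries and energies.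

The two alkene carbons bear different groups, while C4 and C8 are alike in the furan. Does that difference show up at the transition state? For that picture, GFN2-xTB gave the Wiberg bond orders and the charges. Which of C5-C4 and C6-C8 has come further? C6-C8 at the saddle, 2.32 Å, is longer than C5-C4, 1.95 Å. Beside that picture we set C5-C4 at 1.55 Å at the product end and C6-C8 at 1.57 Å in the path's last minimum.

What do the bond orders say? The new bonds carry C5-C4 with a bond order of 0.46 in the transition structure and C6-C8 with a bond order of 0.25. And the alkene bond? Here we find C5-C6 with a bond order of 1.40. Within the furan ring we read C4-C1 with a bond order of 1.26, C7-C8 with a bond order of 1.34 and C1-C7 with a bond order of 1.54.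

Which partner gives electrons to the other? The furan has given up electron density at the transition state, and the substrate has taken up electron density at the saddle point.

We turn to the energies. Here, values are gas-phase electronic energy, counted from the complex of the two partners. How high is the climb? The step has an activation barrier of 24.2 kcal/mol. And the balance of the whole step? For that we have a -7.6 kcal/mol reaction energy from the first minimum to the last. The start is one located arrangement of the partners, in one conformer, which need not be the lowest. The carbonyl group on the alkene lies away from the diene (exo), and the other approach is not told here.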